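`COc1ccccc1[N+:4]([CH-:8][CH:2]=[CH2:1])=[CH2:9]`

The bonds to watch are C9-C1, C8-C2, N4-C9 and C2-C1, all between the labelled atoms of `COc1ccccc1[N+:4]([CH-:8][CH:2]=[CH2:1])=[CH2:9]>>COc1ccccc1[N:4]1[CH:8]=[CH:2][CH2:1][CH2:9]1`. As drawn, from left to right, this step is a 1,5-electrocyclisation of a C-vinyl azomethine ylide. The reactant is an open chain of five atoms, running C9, N4, C8, C2, C1, and every bond that changes lies along that chain or closes it. At one end, C9 is a methylene carbon with two hydrogens, double-bonded to N4. At the other end, C1 is also a methylene carbon with two hydrogens, double-bonded to C2. C2 carries one hydrogen and is singly bonded to C8. C8 carries one hydrogen and the formal negative charge, and N4 carries the formal positive charge, so the reactant is neutral overall. The one group on the chain beyond hydrogen is the aryl group on N4: a benzene ring with a methoxy group on the ring carbon next to the one bonded to N4. The benzene ring and the methoxy group hold no bond that changes. One new bond has to be made: C9-C1 forms and joins the two methylene ends. Nothing breaks outright. N4-C9 drops to a single bond, C2-C1 drops to a single bond, and C8-C2 rises to a double bond. What is new in the product is a five-membered ring of N4, C8, C2, C1 and C9, with its double bond at C8-C2 and both formal charges gone. C8 and C2 each keep one hydrogen, C1 and C9 each keep two, and N4 keeps the aryl group. Barriers from the reactant at its lowest located minimum, in electronic energy, in the gas phase, on geometries optimised at B3LYP-D3(BJ)/def2-SVP. At M06-2X/def2-TZVP this step's barrier is 9.7 kcal/mol, at ωB97M-V/def2-TZVP 8.8 kcal/mol: a move by -0.9 kcal/mol. Its class, 93 steps computed alike, has a median of -1.6 kcal/mol for that change, with eight of ten from -2.4 kcal/mol to -1.4 kcal/mol: this step lies over the upper end of that span. Add the class's median to a barrier at M06-2X/def2-TZVP: in eight of ten or more of these steps the sum lay within 0.8 kcal/mol of the barrier at ωB97M-V/def2-TZVP; on a next step of the class allow for as much. For this step too the sum came within the allowance: 8.1 kcal/mol, 0.7 kcal/mol from its barrier at ωB97M-V/def2-TZVP; the allowance is the longer of the span's two sides, so a step beyond the span's nearer end can still lie within the allowance; without the median added the miss is 0.9 kcal/mol; this step is one of the 93 steps counted.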